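`CC(C)(C)[C:9]1=[C:2](C#N)[C@@H:5]2O[C@H:6]1[CH:4]=[CH:3]2`

A tert-butyl group sits on C9, a cyano group on C2, and one hydrogen atom on each of C5 and C6, in the step `CC(C)(C)[C:9]1=[C:2](C#N)[C@@H:5]2O[C@H:6]1[CH:4]=[CH:3]2>>CC(C)(C)[C:9]#[C:2]C#N.o1[cH:5][cH:3][cH:4][cH:6]1`.

The step drawn here, read from left to right, is a retro-Diels-Alder loss of an alkyne from a 7-oxanorbornadiene to a furan.

What is the molecule on the left? `CC(C)(C)[C:9]1=[C:2](C#N)[C@H:5]2[CH:3]=[CH:4][C@@H:6]1O2` is bicyclic: a six-membered carbon ring of C9, C2, C5, C3, C4 and C6, with an oxygen atom bridging C5 and C6. Its two carbon-carbon double bonds are C9-C2 and C3-C4.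

What stands on the right? There are two separate molecules. `CC(C)(C)[C:9]#[C:2]C#N` is the alkyne, with a triple bond between C9 and C2. `[cH:4]1[cH:3][cH:5]o[cH:6]1` is the furan, a five-membered ring of the oxygen atom, C5, C3, C4 and C6.

Which bonds are gone? Two bonds break, C5-C2 and C6-C9. The first of these ends at the carbon with the cyano group, the second at the carbon with the tert-butyl group.

Which bonds are new? No bond on the right joins two atoms that are unbonded on the left. C5-C3 and C4-C6 each rise to a double bond, C3-C4 drops to a single bond, and C9-C2 rises to a triple bond.

Reaction energies are differences between the separate, relaxed molecules of the two sides; only the level of the energy changes: the geometries are those of B3LYP-D3(BJ)/def2-SVP; all energies are electronic energies in the gas phase.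

The reaction energy of this step is 10.8 kcal/mol at M06-2X/def2-TZVP, 16.0 kcal/mol at ωB97M-V/def2-TZVP; that is a shift of +5.2 kcal/mol.

Within the class, over 242 counted steps, the same change of level shifts the reaction energy by +4.5 kcal/mol in the median, by +3.7 kcal/mol to +5.5 kcal/mol in eight of ten; this step is among those counted and lies inside that span.

Given a further step of the class, the estimate of the reaction energy at ωB97M-V/def2-TZVP is the value at M06-2X/def2-TZVP plus 4.5 kcal/mol, usually to within 1.0 kcal/mol, as far as that span reaches from the median; the margin tells how well the one level can stand in for the other in this class, not how accurate either is.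

Worked on this step, 10.8 kcal/mol plus 4.5 kcal/mol makes 15.3 kcal/mol, against 16.0 kcal/mol at ωB97M-V/def2-TZVP, 0.7 kcal/mol away, inside the margin.

How often such an estimate holds was counted on some computed cases of the class; for further cases it may hold less often.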